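`[CH:1]#[N+:4][CH2-:7].CCO[C:9]1=[CH:3]CCC1`

Before any energy, I look at what hangs on the reacting atoms. The first molecule is a three-atom chain carrying only hydrogens: C1 has one hydrogen and a triple bond to N4, N4 has the formal plus charge, and C7 is a methylene end with the formal minus charge. In the second molecule, C9 carries an ethoxy group through its oxygen and has no hydrogen, while its double-bond neighbour C3 has one hydrogen. That double bond is part of a ring of five carbons. The whole step as drawn is `[CH:1]#[N+:4][CH2-:7].CCO[C:9]1=[CH:3]CCC1>>CCO[C@@:9]12CCC[C@@H:3]1[CH2:7][N:4]=[CH:1]2`.

The step drawn here, read from left to right, is a 1,3-dipolar cycloaddition of a nitrile ylide to an alkene.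

Two bonds form, C1-C9 and C7-C3, while C9-C3 drops to a single bond and C1-N4 drops from a triple to a double bond. C9 ends up holding the ethoxy group and three carbons, and the product has two rings fused through C9 and C3.

A chemist planning around this step has some plain questions. How high is the climb from the two separate molecules to the saddle point? Is that a single figure, or does it move when the same structures go to another method? In which direction, and by how much? And where does the step end in energy?

A word on terms comes ahead of the figures: the setting, unless another is named: electronic energy, ωB97M-V/def2-TZVP//B3LYP-D3(BJ)/def2-SVP, the gas phase, with a barrier measured from the separated molecules. The climb to the saddle point comes out as a 15.9 kcal/mol barrier above the separated molecules, in electronic energy at ωB97M-V/def2-TZVP//B3LYP-D3(BJ)/def2-SVP in the gas phase.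

That same saddle point carries other figures when the structures stay put and only the method changes. Side by side, one set of structures, the saddle point and the minima on both sides as optimised at B3LYP-D3(BJ)/def2-SVP, gives a barrier in electronic energy above the separated molecules in the gas phase of 13.2 kcal/mol at B3LYP-D3(BJ)/def2-SVP, 19.3 kcal/mol at B3LYP/6-31G(d), 14.9 kcal/mol at B3LYP-D3(BJ)/def2-TZVP, 15.9 kcal/mol at ωB97X-D/6-311+G(d,p) and 15.9 kcal/mol at ωB97M-V/def2-TZVP.

Each shift can also be read from the level that produced the structures. Taking the triple-zeta basis of the same functional, in electronic energy in the gas phase, the change from B3LYP-D3(BJ)/def2-SVP to B3LYP-D3(BJ)/def2-TZVP//B3LYP-D3(BJ)/def2-SVP raises the barrier, counted from the separated molecules, by 1.7 kcal/mol. Next, in electronic energy in the gas phase, the change from B3LYP-D3(BJ)/def2-SVP to ωB97X-D/6-311+G(d,p)//B3LYP-D3(BJ)/def2-SVP raises the barrier, counted from the separated molecules, by 2.7 kcal/mol. For the remaining comparison, in electronic energy in the gas phase, the change from B3LYP-D3(BJ)/def2-SVP to B3LYP/6-31G(d)//B3LYP-D3(BJ)/def2-SVP raises the barrier, counted from the separated molecules, by 6.1 kcal/mol.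

That leaves the far end of the step, the fused product. The path shows a reaction energy that comes to -58.0 kcal/mol between the minima at the two ends of the path, in electronic energy at B3LYP-D3(BJ)/def2-SVP in the gas phase. The same path has a reaction energy that comes to -66.7 kcal/mol between the minima at the two ends of the path, in electronic energy at ωB97M-V/def2-TZVP//B3LYP-D3(BJ)/def2-SVP in the gas phase.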